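In `CO[C:1]1=[CH:2][C:4](=O)[C@H:5]1c1ccco1>>CO/[C:1]([CH:2]=[C:4]=O)=[CH:5]\c1ccco1`, C4-C5 is the one bond that breaks; C4-C2 and C1-C5 each gain double-bond character, and C2-C1 drops to a single bond. As drawn, from left to right, this step is an electrocyclic ring opening of a cyclobutenone to a vinylketene. The reactant `CO[C:1]1=[CH:2][C:4](=O)[C@H:5]1c1ccco1` has a four-membered ring of the carbons C1, C2, C4 and C5. C1 carries a methoxy group and shares the ring double bond with C2, which bears one hydrogen. C4 is the carbonyl carbon, joined in the ring to C2 and C5. C5 is the saturated ring atom and a stereocentre, bearing one hydrogen and a furan ring attached through the carbon next to the furan oxygen. The product `CO/[C:1]([CH:2]=[C:4]=O)=[CH:5]\c1ccco1` is an open chain. C4 is now doubly bound to C2 and to its oxygen, the ketene end of the chain, and C2 keeps its hydrogen. The new double bond between C1 and C5 has the methoxy group on C1, the hydrogen and the furan ring on C5, and the drawing places the methoxy group and the furan ring cis across it. Counted from the minimum at the reactant end of the path: electronic energies, gas phase, geometries from B3LYP-D3(BJ)/def2-SVP throughout. This step's barrier reads 17.5 kcal/mol at B3LYP-D3(BJ)/def2-SVP and 16.4 kcal/mol at B3LYP-D3(BJ)/def2-TZVP, a move by -1.1 kcal/mol. Eight of ten of the 127 steps of its class computed alike show a move between -1.9 kcal/mol and -1.1 kcal/mol, with a median of -1.4 kcal/mol: this step lies at the upper edge of that span. Take the barrier at B3LYP-D3(BJ)/def2-SVP of a next step computed alike and add the median of its class; the barrier at B3LYP-D3(BJ)/def2-TZVP should lie within 0.5 kcal/mol of that: among the steps counted the allowance covered eight of ten or more. If nothing is added, this step's barrier at B3LYP-D3(BJ)/def2-SVP is 1.1 kcal/mol off the one at B3LYP-D3(BJ)/def2-TZVP; the median puts the sum at 16.1 kcal/mol, a distance of 0.3 kcal/mol: within the allowance. This step is one of the 127 steps counted.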